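In `CC(N)[N:3]=[C:5]=O.C=[CH:8]C>>C=[C:8](C)[C:5](=O)[NH:3]C(C)N`, with C5-C8 and N3-H8 to be made and C8-H8 to be broken, how high is the barrier of the step, and how far does that barrier depend on the kind of calculation? The steps classed with this one are steps that start from two molecules, taken from a public data set and computed anew; they share one pattern of bonds with it: a carbon-carbon bond forms, a hydrogen-nitrogen bond forms, a carbon-hydrogen bond breaks and a carbon-nitrogen double bond becomes a single bond. For the class it counts which bonds change and which of them share an atom, nothing else in the molecules; no member has more than 10 non-hydrogen atoms. One molecule, `CC(N)[N:3]=[C:5]=O`, is an isocyanate: N3 is double-bonded to C5, and C5 is double-bonded to an oxygen atom. N3 also bears a carbon that carries a methyl group, a hydrogen and an amino group. The other molecule, `C=[CH:8]C`, is propene, and its reacting atom C8 is the central carbon of the alkene: it bears H8, a methyl group and a double bond to the methylene end. N3-C5 drops to a single bond in the same step. At the saddle point the reacting atoms N3, C5, C8 and H8 form a ring of four atoms. The product, `C=[C:8](C)[C:5](=O)[NH:3]C(C)N`, is an amide with the new bonds C5-C8 and N3-H8: C5 is now a carbonyl carbon between N3 and C8, and N3 now bears the former H8. Electronic energies in the gas phase, barriers from the separated molecules; both levels on geometries from B3LYP-D3(BJ)/def2-SVP. At M06-2X/def2-TZVP this step's barrier is 61.2 kcal/mol, at ωB97M-V/def2-TZVP 59.5 kcal/mol: a move by -1.7 kcal/mol. In its class, 76 steps computed alike, the same change comes to -0.9 kcal/mol in the median and to between -1.6 kcal/mol and +0.5 kcal/mol in eight of ten: this step lies under the lower end of that span. Here the allowance outweighs the class's median move, -0.9 kcal/mol; take the barrier at M06-2X/def2-TZVP of a next step computed alike and add the median of its class; the barrier at ωB97M-V/def2-TZVP should lie within 1.4 kcal/mol of that: it held in eight of ten or more of these steps. With nothing added this step's barriers at M06-2X/def2-TZVP and at ωB97M-V/def2-TZVP lie 1.7 kcal/mol apart; the sum with the median, 60.3 kcal/mol, is 0.8 kcal/mol off, within the allowance; the allowance is the greater distance from the median to an end of the span, so a step past the end nearer the median may still lie within it. This step is one of the 76 steps counted.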